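Take the bonds that have to be made and broken, by their atom labels, in `O=c1o[c:4](-c2ccccc2)[cH:8][cH:3][cH:5]1.CC(=O)[C:7]#[CH:2]>>CC(=O)[C:7]1=[CH:2][C@@H:5]2C(=O)O[C@@:4]1(c1ccccc1)[CH:8]=[CH:3]2`. The step drawn here, read from left to right, is a Diels-Alder reaction of a 2-pyrone with an alkyne. Two bonds form, C5-C2 and C4-C7, and no bond breaks. Each new bond joins one end of the pyrone's four-carbon stretch, C4, C8, C3 and C5, to one end of the alkyne.

What does the pyrone `O=c1[cH:5][cH:3][cH:8][c:4](-c2ccccc2)o1` bring? You have a six-membered ring of five carbons and one oxygen, with a carbonyl carbon between that ring oxygen and C5. C8-C4 and C5-C3 are drawn double, and C3-C8 is drawn single between them. C4 carries the phenyl group and the ring oxygen, while C5, C3 and C8 each carry one hydrogen.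

And the alkyne `[CH:2]#[C:7]C(C)=O`? C7 and C2 are joined by a triple bond. C7 carries the acetyl group and C2 carries a hydrogen. Which end meets which? As drawn, C7 with its acetyl group binds C4 with its phenyl group, and C2 binds C5.

What happens to the bonds already there? C8-C4 drops to a single bond, C5-C3 drops to a single bond, and C3-C8 rises to a double bond. C2-C7, triple in the alkyne, is a double bond in the product.

What is new in the product `CC(=O)[C:7]1=[CH:2][C@H:5]2[CH:3]=[CH:8][C@:4]1(c1ccccc1)OC2=O`? A six-membered carbon ring runs through C4, C7, C2, C5, C3 and C8, and the ring oxygen and carbonyl carbon of the pyrone now span C4 and C5 as a bridge. C4 bears the phenyl group, the ring oxygen, C7 and C8. C5 bears its hydrogen, the carbonyl carbon, C2 and C3.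

Counted from the separated molecules; in this class two molecules meet at the saddle point; all at B3LYP-D3(BJ)/def2-SVP in the gas phase, the geometries and harmonic frequencies too. Added here is the change in zero-point energy, the energy that a molecule's vibrations keep even at absolute zero. 11.1 kcal/mol in electronic energy, 11.9 kcal/mol with zero-point energy: a correction of +0.8 kcal/mol. Four in five of 157 counted reactions of the class show a correction from +0.5 kcal/mol to +1.0 kcal/mol, median +0.7 kcal/mol. Among these reactions a correction of +0.7 kcal/mol brought the electronic barrier to the one with zero-point energy, within a margin of 0.3 kcal/mol, in at least four cases in five. Here: 11.8 kcal/mol by the sum, 11.9 kcal/mol by the calculation: 0.1 kcal/mol apart, inside the margin.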